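`CC(C)(C)c1cccc[c:3]1[N+:2]#[C-:6]`

Question: how high is the barrier of this step, and what does each level of theory give for it?

The reacting atoms are C3, N2 and C6. C3 is a carbon of the benzene ring, and the ring carbon next to it carries a tert-butyl group. N2 is attached to C3 and bears a formal positive charge. C6 is the terminal atom of the substituent, triple-bonded to N2, and bears a formal negative charge. The step as drawn is `CC(C)(C)c1cccc[c:3]1[N+:2]#[C-:6]>>CC(C)(C)c1cccc[c:3]1[C:6]#[N:2]`. As drawn, from left to right, this step is a rearrangement of an isocyanide to a nitrile.

Comparing the two sides atom by atom, C3-C6 forms and C3-N2 breaks. N2 and C6 are triple-bonded on both sides as drawn, and in the product N2 is the terminal atom, with no formal charge on either. The tert-butyl group stands on the same ring carbon on both sides.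

The saddle point and the minima on both sides were optimised at B3LYP-D3(BJ)/def2-SVP in gas phase. Every other level below is a single point on those structures. Three questions are open. How high is the saddle point above the reactant? How large is the reaction energy? What does each further level give for these two quantities?

What follows is electronic energy at B3LYP-D3(BJ)/def2-SVP in the gas phase wherever nothing else is named, with each barrier counted from the reactant at its lowest located minimum. The climb from reactant to saddle point comes out as a barrier of 43.1 kcal/mol in electronic energy above the reactant at its lowest located minimum at B3LYP-D3(BJ)/def2-SVP in the gas phase. For the two sides of the step, the calculation arrives at a reaction energy in electronic energy between the separate, relaxed molecules of the two sides at B3LYP-D3(BJ)/def2-SVP in the gas phase that comes to -19.8 kcal/mol.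

Consider first a change of basis set alone, which keeps the functional of the optimisation. What does that give for the climb? The single points yield a barrier of 40.1 kcal/mol in electronic energy above the reactant at its lowest located minimum at B3LYP-D3(BJ)/6-31G(d)//B3LYP-D3(BJ)/def2-SVP in the gas phase. The two sides come out with a reaction energy in electronic energy between the separate, relaxed molecules of the two sides at B3LYP-D3(BJ)/6-31G(d)//B3LYP-D3(BJ)/def2-SVP in the gas phase that comes to -21.8 kcal/mol. In electronic energy in the gas phase, the change from B3LYP-D3(BJ)/def2-SVP to B3LYP-D3(BJ)/6-31G(d)//B3LYP-D3(BJ)/def2-SVP lowers the barrier, counted from the reactant at its lowest located minimum, by 3.1 kcal/mol.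

Now the functional changes, and the basis set stays that of the optimisation. What stands at the saddle point here? The answer is a barrier of 42.0 kcal/mol in electronic energy above the reactant at its lowest located minimum at PBE0-D3(BJ)/def2-SVP//B3LYP-D3(BJ)/def2-SVP in the gas phase. The two sides of the step carry a reaction energy in electronic energy between the separate, relaxed molecules of the two sides at PBE0-D3(BJ)/def2-SVP//B3LYP-D3(BJ)/def2-SVP in the gas phase that comes to -20.5 kcal/mol. In electronic energy in the gas phase, the change from B3LYP-D3(BJ)/def2-SVP to PBE0-D3(BJ)/def2-SVP//B3LYP-D3(BJ)/def2-SVP lowers the barrier, counted from the reactant at its lowest located minimum, by 1.1 kcal/mol.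

One level remains, which keeps that second functional and takes another basis set. Here the climb comes out as a barrier of 39.0 kcal/mol in electronic energy above the reactant at its lowest located minimum at PBE0-D3(BJ)/def2-TZVP//B3LYP-D3(BJ)/def2-SVP in the gas phase. For the two sides, the single points yield a reaction energy in electronic energy between the separate, relaxed molecules of the two sides at PBE0-D3(BJ)/def2-TZVP//B3LYP-D3(BJ)/def2-SVP in the gas phase that comes to -22.0 kcal/mol. In electronic energy in the gas phase, the change from B3LYP-D3(BJ)/def2-SVP to PBE0-D3(BJ)/def2-TZVP//B3LYP-D3(BJ)/def2-SVP lowers the barrier, counted from the reactant at its lowest located minimum, by 4.1 kcal/mol.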